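Start with what sits on the two silicons as drawn. One reactant is `C[Si:7][N:9]1CCOCC1`. Its Si7 carries a methyl group and N9 and nothing else, which leaves that silicon with two bonds as drawn. N9 is the nitrogen of a morpholine ring. That ring has six atoms: one nitrogen, one oxygen and four carbons. The other reactant is `CC[SiH3:5]`. Its Si5 carries an ethyl group and three hydrogens, which gives that silicon four bonds, and one of those hydrogens is named H5.

The reaction as drawn is `C[Si:7][N:9]1CCOCC1.CC[SiH3:5]>>CC[SiH2:5][Si@@H:7](C)[N:9]1CCOCC1`. As drawn, from left to right, this step is an insertion of a silylene into the Si-H bond of a hydrosilane. The silylene in this step bears a group bonded through nitrogen on its silicon.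

Reading across the arrow, two bonds form and one breaks. Si7-Si5 forms, a new bond between the two silicons. Si7-H5 forms as well, and Si5-H5 breaks, so H5 ends up on Si7. In the product Si7 carries four groups: the methyl group, N9, Si5 and the former H5. Si5 also has four bonds, to the ethyl carbon, to its two remaining hydrogens and to Si7. The two reactants have become one molecule.

How the atoms stand on the way and what the step costs in energy lie beyond the drawing, and for those we turn to the calculation. What follows is electronic energy at B3LYP-D3(BJ)/def2-SVP in the gas phase, with each barrier counted from the complex of the two partners, wherever nothing else is named. By bond order is meant the Wiberg bond order in the IAO basis. The path has a single stage.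

Begin with the distances among Si7, Si5 and H5: once 1% of the stretch of the path in which the bonds change lies behind, the electronic energy at B3LYP-D3(BJ)/def2-SVP in the gas phase has come to 1.6 kcal/mol above the complex of the two partners; Si7-Si5 measures 3.31 Å (bond order 0.06), Si7-H5 measures 2.60 Å (0.04), Si5-H5 measures 1.49 Å (0.91).

With three bonds to change, where does the transition state lie? 70% of the stretch of the path in which the bonds change lies before the transition state. How high does the path stand there? The calculation gives a 16.9 kcal/mol barrier above the complex of the two partners, in electronic energy at B3LYP-D3(BJ)/def2-SVP in the gas phase. Beside it stands a 14.9 kcal/mol barrier above the complex of the two partners, in electronic energy at ωB97M-V/def2-TZVP//B3LYP-D3(BJ)/def2-SVP in the gas phase. How far have the three bonds moved in bond order at the transition state? The three forming and breaking bonds have made 59% of their change in bond order at the transition state, on average: by that measure (under 40% early, over 60% late) it is central; where it lies on the way, in per cent of the stretch, is another measure.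

At the transition state itself, look at Si7-Si5, Si7-H5 and Si5-H5: once 70% of the stretch of the path in which the bonds change lies behind, the electronic energy at B3LYP-D3(BJ)/def2-SVP in the gas phase has come to 16.9 kcal/mol above the complex of the two partners; Si7-Si5 measures 2.43 Å (bond order 0.63), Si7-H5 measures 1.78 Å (0.49), Si5-H5 measures 1.70 Å (0.42). The path goes on beyond the point at 70% of that stretch: the energy there is still 45.8 kcal/mol above the minimum at the product end of the path. The calculation arrives at a reaction energy that comes to -28.9 kcal/mol between the minima at the two ends of the path, in electronic energy at B3LYP-D3(BJ)/def2-SVP in the gas phase.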